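`[N-:3]=[N+:5]=[O:2].C[C:4]#[C:7]Cc1ccccc1`

The ring of atoms in which the bonds change has five members at the transition state: N3, N5 and O2 from one molecule, C4 and C7 from the other, in the reaction `[N-:3]=[N+:5]=[O:2].C[C:4]#[C:7]Cc1ccccc1>>C[c:4]1[n:3][n:5][o:2][c:7]1Cc1ccccc1`. The first molecule is nitrous oxide, an open chain of three atoms. Its central atom N5 carries the formal positive charge and its terminal atom N3 the formal negative charge, while O2, at the other end of the chain and doubly bonded to N5, carries neither. The second molecule is an alkyne with its triple bond between C4 and C7, and each of these two carbons bears one substituent. C4 carries a methyl group. C7 carries a benzyl group, whose methylene links C7 to an unsubstituted phenyl ring. In the reaction, the two ends of the three-atom chain add across the alkyne: O2-C7 forms at one carbon and N3-C4 forms at the other. O2-N5 drops to a single bond, and C7-C4 drops to a double bond. The product is a new ring of five atoms, uncharged at N3 and N5.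

This reaction's class has a card (the numbers of one class's reactions, counted together), which rests on 39 reactions of our own computing; each is, as drawn, a 1,3-dipolar cycloaddition of nitrous oxide to an alkyne; they all pair nitrous oxide with a disubstituted alkyne. All energies here are electronic, at ωB97M-V/def2-TZVP//B3LYP-D3(BJ)/def2-SVP in the gas phase, and a barrier is measured from the separated molecules. The card's median barrier is 29.0 kcal/mol, and eight of ten of its barriers lie between 27.3 kcal/mol and 30.2 kcal/mol. On its own members, one left out at a time, the card's estimate errs by 1.0 kcal/mol on the mean and stays within two kcal/mol for 95% of them. Made without this reaction, the estimate is 29.0 kcal/mol. The calculation on this reaction itself puts the barrier at 28.6 kcal/mol. This barrier lies inside the span in which eight of ten of the card's barriers lie. The estimate came out 0.4 kcal/mol too high, a miss smaller than the card's mean error of 1.0 kcal/mol. At the saddle point, the card has O2-C7 between 2.12 Å and 2.22 Å in eight of ten reactions and estimates 2.18 Å; calculated: 2.18 Å; the card has N3-C4 between 1.98 Å and 2.07 Å in eight of ten reactions and estimates 2.04 Å; calculated: 2.05 Å.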